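`O=C(C(F)(F)F)[C:5]#[N+:1][S-:3].FC(F)(F)Oc1ccc([C:4]#[N:9])cc1`

The bonds that have to be made are C5-N9 and S3-C4, both of them present on the product side of `O=C(C(F)(F)F)[C:5]#[N+:1][S-:3].FC(F)(F)Oc1ccc([C:4]#[N:9])cc1>>O=C(C(F)(F)F)[c:5]1[n:1][s:3][c:4](-c2ccc(OC(F)(F)F)cc2)[n:9]1`. As drawn, from left to right, this step is a 1,3-dipolar cycloaddition of a nitrile sulfide to a nitrile. The left side holds two molecules. One of them, `O=C(C(F)(F)F)[C:5]#[N+:1][S-:3]`, is a chain in which C5 is triple-bonded to N1 and N1 is bonded to S3; N1 carries a formal positive charge and S3 a formal negative charge. C5 bears a trifluoroacetyl group, a carbonyl carbon with a trifluoromethyl group on it. The other molecule, `FC(F)(F)Oc1ccc([C:4]#[N:9])cc1`, has C4 triple-bonded to the terminal nitrogen N9. C4 is attached to a benzene ring, and that ring has a trifluoromethoxy group para to C4. The right side holds one molecule, `O=C(C(F)(F)F)[c:5]1[n:1][s:3][c:4](-c2ccc(OC(F)(F)F)cc2)[n:9]1`, whose five-membered ring runs from C5 through N1, S3, C4 and N9 and back to C5. C5-N9 is a new bond of that ring, and S3-C4 is the other. C5 has two bonded neighbours on the left and three on the right, and C4 likewise. S3 and N9 each have one bonded neighbour on the left and two on the right. No pair of atoms bonded on the left is separated on the right. C5-N1 and N9-C4 are each drawn as triple bonds on the left and as bonds of the ring on the right. The formal charges at N1 and S3 are absent from the product, which is drawn neutral. Both levels are run on one set of geometries, from B3LYP-D3(BJ)/def2-SVP; reaction energies are differences between the separate, relaxed molecules of the two sides; all energies are electronic energies in the gas phase. The reaction energy of this step is -55.1 kcal/mol at B3LYP-D3(BJ)/def2-SVP, -51.6 kcal/mol at B3LYP-D3(BJ)/def2-TZVP: the reaction energy shifts by +3.5 kcal/mol. Among the 61 steps counted for this class, shifts run from +2.6 kcal/mol to +4.0 kcal/mol in eight cases of ten, with a median of +3.3 kcal/mol; this step is among those counted and lies inside that span. Given a further step of the class, add 3.3 kcal/mol to its reaction energy at B3LYP-D3(BJ)/def2-SVP to estimate the one at B3LYP-D3(BJ)/def2-TZVP, with a margin of 0.7 kcal/mol, as far as that span reaches from the median; such a margin covers the move from one level to the other and says nothing of the error left at the second. Worked on this step, -55.1 kcal/mol plus 3.3 kcal/mol makes -51.8 kcal/mol; the value computed at B3LYP-D3(BJ)/def2-TZVP is -51.6 kcal/mol; the two values lie 0.2 kcal/mol apart, inside the margin. For steps much like this one the more reliable ωB97M-V/def2-TZVP puts the reaction energy about 10 kcal/mol lower than B3LYP-D3(BJ)/def2-TZVP does, which would make it about -62 kcal/mol for this step.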